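Start with what is drawn. One partner is ethane, `[CH3:2][CH3:1]`, two methyl carbons C1 and C2, each giving up one hydrogen. The other is a diimine, `[H]/N=C(C)\[C:4](C)=[N:8]\[H]`, in which two imine carbons are joined to each other and each carries a methyl group. The reacting imine unit is made of C4 and N8. C4 has a methyl group on one side and the second imine carbon on the other, and N8 carries a hydrogen of its own. The products are ethylene, `C=C`, and `[H]/N=C(/C)C(C)N`, where one imine unit has become an amine and the other is still there.

The bookkeeping is simple. C2-H2 breaks and C4-H2 forms, so H2 goes from carbon to carbon. C1-H1 breaks and N8-H1 forms, so H1 goes from carbon to nitrogen. C1-C2 rises to a double bond, and C4-N8 drops to a single bond. At the transition state the reacting atoms form a ring of six atoms.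

From the structures alone, a forecaster expected a hard reaction. The forecaster reasoned that ethane gives up hydrogen poorly, since its bonds to hydrogen are strong and the new double bond gets no help from any neighbour. It reasoned that taking two hydrogens off ethane should cost more than reducing one imine unit returns, so the step should run against the energy. The forecaster concluded that the saddle point should sit high and should come late, looking like the products. For H2, the forecaster thought that the donor bond would stretch before the new bond to C4 picked up strength. The forecaster pictured all the bond changes gathered at one saddle, so the path should run in a single stage.

Now the calculation, with two conventions stated once. For the energies, the level is B3LYP-D3(BJ)/def2-SVP in the gas phase and the energies are given in electronic energy, unless something else is named; a barrier is counted from the complex of the two partners. For the bonds, by bond order is meant the Wiberg bond order in the IAO basis.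

Where do the two hydrogens stand at the reactant end of the path? There, at 1% of the stretch of the path in which the bonds change the electronic energy at B3LYP-D3(BJ)/def2-SVP in the gas phase is 14.4 kcal/mol above the complex of the two partners, with C4-H2 at 1.98 Å (bond order 0.03), N8-H1 at 1.81 Å (0.07), C2-H2 at 1.10 Å (0.93), C1-H1 at 1.11 Å (0.89).

How high is the top? The path's own summit is a 47.3 kcal/mol barrier in electronic energy above the complex of the two partners at B3LYP-D3(BJ)/def2-SVP in the gas phase. A second level on the same geometries gives a 55.5 kcal/mol barrier in electronic energy above the complex of the two partners at ωB97M-V/def2-TZVP//B3LYP-D3(BJ)/def2-SVP in the gas phase. On the height, the blind forecast of 60.0 kcal/mol for the barrier in electronic energy above the complex of the two partners at B3LYP-D3(BJ)/def2-SVP in the gas phase was 12.7 kcal/mol too high.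

Where along the way does that summit stand? In the calculation, the transition state lies at 49% of the stretch of the path in which the bonds change. The blind forecast that the transition state would be late does not hold: judged by how far the bond changes have come, the transition state is central.

Next, look at each hydrogen in turn at the saddle point. For H1, C1-H1 and N8-H1 are about equally far along at the transition state. Setting the two hydrogens side by side, at the transition state, C4-H2 is less advanced than N8-H1, and at the transition state, C2-H2 is less advanced than C1-H1. As for the sequence within the transfer of H2, the blind forecast that C2-H2 would change before C4-H2 along the path stays open: the calculation does not settle it.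

What remains is the product end, where the thing to check is how H2 and H1 sit on their new atoms. By then, at 99% of the stretch of the path in which the bonds change the electronic energy at B3LYP-D3(BJ)/def2-SVP in the gas phase is 27.1 kcal/mol above the complex of the two partners, with C4-H2 at 1.11 Å (bond order 0.83), N8-H1 at 1.02 Å (0.90), C2-H2 at 1.82 Å (0.08), C1-H1 at 2.14 Å (0.03).

Regarding the shape of the whole path, the blind forecast that the path would run in one stage holds: the path has a single stage.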